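Student: How high is the barrier of this rearrangement, and how does the number depend on the level at which it is evaluated?

Tutor: Begin with the bonds. In `CO[C:9]([O:3][C@@H:7](c1ccoc1)[CH:2]=[CH2:1])=[CH2:5]` the bond C5-C1 forms, joining the two methylene ends of the molecule. The bond O3-C7 breaks, and with it C7, the carbon that carries the furyl ring, is freed from oxygen. The remaining four bonds change their order in the drawing. C9-O3 rises to a double bond, the carbonyl of the ester. C7-C2 rises to a double bond. C5-C9 drops to a single bond. C2-C1 drops to a single bond. The product is `CO[C:9](=[O:3])[CH2:5][CH2:1]/[CH:2]=[CH:7]/c1ccoc1`. At the saddle point the reacting atoms C1, C2, C7, O3, C9 and C5 form a ring of six atoms, and the calculation finds it in a boat shape.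

Before any energy, the convention: energies are given in electronic energy at B3LYP-D3(BJ)/def2-SVP in the gas phase, unless something else is named, and a barrier is counted from the reactant at its lowest located minimum. The saddle point and the minima on both sides were optimised at B3LYP-D3(BJ)/def2-SVP, and every other level named below is a single point on those structures.

How high is the barrier at the geometry's own level? The computed value is a barrier in electronic energy above the reactant at its lowest located minimum at B3LYP-D3(BJ)/def2-SVP in the gas phase that comes to 16.6 kcal/mol. What does the step give back? The answer is a reaction energy of -41.1 kcal/mol in electronic energy between the separate, relaxed molecules of the two sides at B3LYP-D3(BJ)/def2-SVP in the gas phase.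

What does the dispersion term contribute? Left out, there results a barrier in electronic energy above the reactant at its lowest located minimum at B3LYP/def2-SVP//B3LYP-D3(BJ)/def2-SVP in the gas phase that comes to 18.2 kcal/mol. Stated as a shift, at B3LYP-D3(BJ)/def2-SVP, in electronic energy, the D3(BJ) dispersion term lowers the barrier, counted from the reactant at its lowest located minimum, by 1.6 kcal/mol.

Next, the dispersion term stays in and the basis set is exchanged. One such single point yields a barrier in electronic energy above the reactant at its lowest located minimum at B3LYP-D3(BJ)/6-31G(d)//B3LYP-D3(BJ)/def2-SVP in the gas phase that comes to 15.2 kcal/mol. As a shift, going from B3LYP-D3(BJ)/def2-SVP to B3LYP-D3(BJ)/6-31G(d)//B3LYP-D3(BJ)/def2-SVP, in electronic energy in the gas phase, lowers the barrier, counted from the reactant at its lowest located minimum, by 1.4 kcal/mol. The second basis set leads to a barrier in electronic energy above the reactant at its lowest located minimum at B3LYP-D3(BJ)/def2-TZVP//B3LYP-D3(BJ)/def2-SVP in the gas phase that comes to 14.9 kcal/mol. Here going from B3LYP-D3(BJ)/def2-SVP to B3LYP-D3(BJ)/def2-TZVP//B3LYP-D3(BJ)/def2-SVP, in electronic energy in the gas phase, lowers the barrier, counted from the reactant at its lowest located minimum, by 1.7 kcal/mol.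

What remains is the level with a different functional. For this level, going from B3LYP-D3(BJ)/def2-SVP to M06-2X/6-31G(d)//B3LYP-D3(BJ)/def2-SVP, in electronic energy in the gas phase, raises the barrier, counted from the reactant at its lowest located minimum, by 7.6 kcal/mol. And how does the energy of reaction come out there? This single point has a reaction energy of -40.0 kcal/mol in electronic energy between the separate, relaxed molecules of the two sides at M06-2X/6-31G(d)//B3LYP-D3(BJ)/def2-SVP in the gas phase.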